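Look at the drawing before any number: `N#CC[N:2]=[N+:6]=[N-:9].CC(C)O[CH:1]=[C:5](C)C>>CC(C)O[C@H:1]1[N:2](CC#N)[N:6]=[N:9][C:5]1(C)C`. Which groups sit on the reacting atoms? In `C[C:5](C)=[CH:1]OC(C)C`, C1 carries the isopropoxy group and one hydrogen, and C5 carries two methyl groups. In `N#CC[N:2]=[N+:6]=[N-:9]`, N2 carries the cyanomethyl group, N6 stands in the middle of the chain and N9 is its bare end. What has to happen? N2-C1 and N9-C5 form, and a ring of five atoms closes.

Now make the one change. Keep everything else and put a methyl group on N2, and you have `CN=[N+]=[N-]`. The varied group stands directly on an atom that takes a new bond.

What would you predict from the structures alone? The forecaster reasoned that the alkoxy group on C1 would push electrons into the alkene, and that electrons would flow from there into the azide. It reasoned that the cyano group would pull on the azide by induction and make the whole dipole more electrophilic. The forecaster expected the cyanomethyl member to have the lower barrier. It thought the methylene between the cyano group and N2 would weaken that pull, and it guessed a figure for the gap.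

So how high are the two barriers? Here the level is ωB97M-V/def2-TZVP//B3LYP-D3(BJ)/def2-SVP in the gas phase, energies are told in electronic energy and a barrier is measured from the separated molecules, save where something else is named. The blind forecast that the cyanomethyl member would have the lower barrier holds: the barrier in electronic energy above the separated molecules at ωB97M-V/def2-TZVP//B3LYP-D3(BJ)/def2-SVP in the gas phase for the cyanomethyl member, 14.8 kcal/mol, is lower than that for the methyl member, 19.7 kcal/mol. Between the two members, the barrier in electronic energy above the separated molecules at ωB97M-V/def2-TZVP//B3LYP-D3(BJ)/def2-SVP in the gas phase of the methyl member lies 4.9 kcal/mol above that of the cyanomethyl member. The blind forecast of 2.0 kcal/mol for the gap by which the cyanomethyl member would lie below the other, both barriers taken in electronic energy above the separated molecules at ωB97M-V/def2-TZVP//B3LYP-D3(BJ)/def2-SVP in the gas phase, came out 2.9 kcal/mol too small.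

Next, open up each transition state. The bond orders are of Wiberg's kind, in the IAO basis, at B3LYP-D3(BJ)/def2-SVP. Where do you look? Start from N2-C1, the new bond at the atom that carries the varied group, and then take N9-C5 at the other end of the azide. The transition state is early in both members. The two members are about the same in the mean share of their change in bond order that the two forming bonds have made, the share of its change in bond order that N2-C1 has made and the share of its change in bond order that N9-C5 has made, all at the transition state. Within each member you can still rank the two bonds: N9-C5 is further along than N2-C1 at the transition state of the cyanomethyl member, and at the transition state of the methyl member, N9-C5 is further along than N2-C1.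

How evenly do the two bonds change? The synchronicity at the transition state of the methyl member, 0.74, is larger than that at the transition state of the cyanomethyl member, 0.64.

And where does the step end, once the ring is closed? The reaction energy in electronic energy between the separate, relaxed molecules of the two sides at ωB97M-V/def2-TZVP//B3LYP-D3(BJ)/def2-SVP in the gas phase for the methyl member, -35.0 kcal/mol, is higher than that for the cyanomethyl member, -38.4 kcal/mol.

Look once again at the two barriers, as the geometry calculation has them: the barrier in electronic energy above the separated molecules at B3LYP-D3(BJ)/def2-SVP in the gas phase for the methyl member, 13.3 kcal/mol, is higher than that for the cyanomethyl member, 7.7 kcal/mol.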